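Question: how does the barrier of the ring closure between `[CH-:1]=[N+:5]=[CH:2]C` and `C=[C:8]=[NH:9]` move when the same stationary points are evaluated at other levels of theory?

Answer. Two bonds have to be made: C8-C1 forms and C2-N9 forms. No bond is broken outright. With labels the reaction is `C[CH:2]=[N+:5]=[CH-:1].C=[C:8]=[NH:9]>>C=[C:8]1[CH:1]=[N:5][CH:2](C)[NH:9]1`. In `C[CH:2]=[N+:5]=[CH-:1]` the central nitrogen N5 carries a formal positive charge and sits between C1, which carries the formal negative charge, and C2, which bears a methyl group. In `C=[C:8]=[NH:9]` the carbon C8 is doubly bonded on one side to a methylene end and on the other side to N9, which carries one hydrogen. C1 attaches to C8 and C2 attaches to N9, so the three atoms C1, N5 and C2 of one molecule and the two atoms C8 and N9 of the other are joined, and at the saddle point the reacting atoms form a ring of five atoms. As drawn, C2-N5 drops to a single bond and N9-C8 drops to a single bond. The product `C=[C:8]1[CH:1]=[N:5][CH:2](C)[NH:9]1` keeps the methylene end as a double bond on C8 and the methyl group on C2.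

The saddle point and the minima on both sides of it were optimised at B3LYP-D3(BJ)/def2-SVP in the gas phase; every other level is a single point on those geometries. As to the convention, unless something else is named, an energy here is an electronic energy at B3LYP-D3(BJ)/def2-SVP in the gas phase, and a barrier is counted from the separated molecules.

What is open? Which way, and how far, does each change of level move the barrier? What is the share of the dispersion term?

The shifts come before the barriers. For the dispersion term the calculation gives the following: at B3LYP-D3(BJ)/def2-SVP, in electronic energy, the D3(BJ) dispersion term lowers the barrier, counted from the separated molecules, by 5.1 kcal/mol. For the next level the calculation finds that going from B3LYP-D3(BJ)/def2-SVP to M06-2X/def2-TZVP//B3LYP-D3(BJ)/def2-SVP, in electronic energy in the gas phase, raises the barrier, counted from the separated molecules, by 2.7 kcal/mol. For the remaining level it finds that going from B3LYP-D3(BJ)/def2-SVP to ωB97M-V/def2-TZVP//B3LYP-D3(BJ)/def2-SVP, in electronic energy in the gas phase, raises the barrier, counted from the separated molecules, by 2.7 kcal/mol.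

How high, then, is the barrier at each level? The calculation gives that, on the geometries optimised at B3LYP-D3(BJ)/def2-SVP, the saddle point's and those of the minima on both sides, the barrier in electronic energy above the separated molecules in the gas phase comes to 2.5 kcal/mol at B3LYP-D3(BJ)/def2-SVP, 7.6 kcal/mol at B3LYP/def2-SVP, 5.2 kcal/mol at M06-2X/def2-TZVP and 5.2 kcal/mol at ωB97M-V/def2-TZVP.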